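A: The drawing comes first: `CO[C:1]1=[CH:9][C:4](=O)[C@@H:5]1Cl>>CO/[C:1]([CH:9]=[C:4]=O)=[CH:5]/Cl`. The forecaster thought at once that opening the four-membered ring would be the main driving force.

B: Before the reasoning, what exactly is on the page?

A: As drawn, from left to right, this step is an electrocyclic ring opening of a cyclobutenone to a vinylketene. The ring holds C1, C9, C4 and C5. C1 carries the methoxy group, C4 is the carbonyl carbon, and C5 carries the chlorine and one hydrogen. C9 is the ring carbon between C1 and C4, and it carries a hydrogen too.

B: And what has to change in the bonds to get from the left side to the right?

A: C4-C5 breaks, and that is the only bond of the ring that is lost. C4-C9 rises to a double bond, which makes C4 the ketene carbon. C1-C5 rises to a double bond as well, and C9-C1 drops to a single bond. The drawn product is an open chain with the same atoms as the ring, the chlorine on its alkenyl end and the methoxy group on C1.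

B: Fine. Which of the two substituents did the forecaster look at for the height of the barrier?

A: Both of them. It reasoned that the chlorine on C5 would ease the opening. Its lone pairs should mix favourably with the breaking bond while the chlorine rotated outward, but here the forecaster mistook the direction: the drawn product has the chlorine cis to C9, so the chlorine rotates inward. The methoxy group on C1 was thought to stabilise the emerging vinylketene. The forecaster concluded that the barrier would lie somewhat beneath that of an unsubstituted cyclobutenone.

B: And the geometry at the top of the path?

A: The forecaster pictured C4-C5 substantially stretched but short of complete rupture. It expected a ring still partly closed and a ketene only partly developed. The forecaster judged that the transition state would be central.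

B: Then let us go to the calculation. Does anything lie between the two ends of the path?

A: The path runs in one stage.

B: How long does the breaking bond get?

A: The optimised structures have C4-C5 measuring 1.58 Å at the reactant end of the path and C4-C5 measuring 2.20 Å at the transition state. The forecast of 2.12 Å for C4-C5 was 0.08 Å too short, which counts as a hit.

B: A length is one bond. What do all four bonds look like at that point?

A: One word on the terms: charges are IAO charges and bond orders are Wiberg bond orders in the IAO basis, at B3LYP-D3(BJ)/def2-SVP. The breaking bond stands at a C4-C5 bond order of 0.36 at the transition state. Across the other three bonds the structure has a C4-C9 bond order of 1.37, a C1-C5 bond order of 1.28 and a C9-C1 bond order of 1.28. C4-C5 has covered 63% of the way to its product bond order. As for its place along the path, the blind forecast that the transition state would be central does not hold: the transition state is late.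

B: What happens to the charges on the two carbons that part?

A: The carbonyl carbon has a charge of 0.37 e on C4 at the reactant end of the path, next to a charge of 0.43 e on C4 at the transition state. The chlorine-bearing carbon has a charge of -0.16 e on C5 at the reactant end of the path, next to a charge of -0.29 e on C5 at the transition state.

B: That leaves the energies. What is the convention, and where does the open chain end up?

A: Energies are given in free energy (low modes after Grimme, 1 atm) at PBE0-D3(BJ)/def2-TZVP//B3LYP-D3(BJ)/def2-SVP in the gas phase, unless something else is named, and a barrier is counted from the minimum at the reactant end of the path. Opening the ring comes with a 6.7 kcal/mol reaction energy in free energy (low modes after Grimme, 1 atm) between the minima at the two ends of the path at PBE0-D3(BJ)/def2-TZVP//B3LYP-D3(BJ)/def2-SVP in the gas phase.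

B: What does a surrounding medium do to the climb?

A: Toluene first: going from the gas phase to a conductor-like polarizable continuum model of toluene at B3LYP-D3(BJ)/def2-SVP, in electronic energy, raises the barrier, counted from the reactant at its lowest located minimum, by 1.3 kcal/mol. With its second model, going from the gas phase to the SMD (solvation model based on density) continuum model of toluene at B3LYP-D3(BJ)/def2-SVP, in electronic energy, raises the barrier, counted from the reactant at its lowest located minimum, by 1.9 kcal/mol. Acetonitrile next: going from the gas phase to a conductor-like polarizable continuum model of acetonitrile at B3LYP-D3(BJ)/def2-SVP, in electronic energy, raises the barrier, counted from the reactant at its lowest located minimum, by 2.3 kcal/mol. And with its second model, going from the gas phase to the SMD (solvation model based on density) continuum model of acetonitrile at B3LYP-D3(BJ)/def2-SVP, in electronic energy, raises the barrier, counted from the reactant at its lowest located minimum, by 2.8 kcal/mol.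

B: How high is the barrier across the functionals?

A: Keeping the structures of the saddle point and of the minima on both sides as B3LYP-D3(BJ)/def2-SVP gave them, the barrier in free energy (low modes after Grimme, 1 atm) above the minimum at the reactant end of the path in the gas phase is 28.0 kcal/mol at B3LYP-D3(BJ)/def2-SVP, 29.2 kcal/mol at B3LYP/6-31G(d), 26.6 kcal/mol at B3LYP-D3(BJ)/def2-TZVP, 32.0 kcal/mol at ωB97X-D/def2-TZVP and 30.0 kcal/mol at PBE0-D3(BJ)/def2-TZVP. The blind forecast of 27.0 kcal/mol for the barrier in free energy (low modes after Grimme, 1 atm) above the minimum at the reactant end of the path at PBE0-D3(BJ)/def2-TZVP//B3LYP-D3(BJ)/def2-SVP in the gas phase was 3.0 kcal/mol too low.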